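Start with the bonds in this step, `O=C(C(F)F)[N:2]=[S@@:9](c1ccccc1)[CH2:4][CH3:3]>>[CH2:3]=[CH2:4].O=C(C(F)F)[NH:2][S:9]c1ccccc1`: H3-N2 forms, H3-C3 breaks and C4-S9 breaks. Anything else? Yes: C3-C4 rises to a double bond, as the drawn alkene shows, and N2-S9 drops to a single bond. Now read the reactant, `[CH3:3][CH2:4][S@@:9](=[N:2]C(=O)C(F)F)c1ccccc1`, with me. S9 carries a phenyl ring, the ethyl carbon C4 and N2, and N2 bears the difluoroacetyl group. Where does H3 start? On C3, the terminal carbon of the ethyl group. Where does it end? On N2, in `O=C([NH:2][S:9]c1ccccc1)C(F)F`, where S9 keeps its phenyl ring and its link to N2. C3 and C4 leave as `C=C`.

The step drawn here, read from left to right, is a syn elimination of a sulfilimine over five centres, the nitrogen taking the beta hydrogen, giving an alkene and a sulfenamide.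

You now have some questions to ask. How high is the saddle point between these two ends? Does that height stay the same when you keep the structures and change the level of theory? Does it move when a continuum surrounds the molecule? And where does the step end up?

Before any energy, fix the convention: the level is ωB97M-V/def2-TZVP//B3LYP-D3(BJ)/def2-SVP in the gas phase and the energies are given in electronic energy, unless something else is named; a barrier is counted from the reactant at its lowest located minimum. So how high is the saddle point? The calculation gives a 34.0 kcal/mol barrier in electronic energy above the reactant at its lowest located minimum at ωB97M-V/def2-TZVP//B3LYP-D3(BJ)/def2-SVP in the gas phase. You can quote this same saddle point in other ways too. Hold the structures still and change only the method: one set of structures, the saddle point and the minima on both sides as optimised at B3LYP-D3(BJ)/def2-SVP, gives a barrier in electronic energy above the reactant at its lowest located minimum in the gas phase of 23.0 kcal/mol at B3LYP-D3(BJ)/def2-SVP, 31.2 kcal/mol at M06-2X/6-31G(d), 30.3 kcal/mol at PBE0-D3(BJ)/def2-TZVP, 33.0 kcal/mol at ωB97X-D/def2-TZVP and 34.0 kcal/mol at ωB97M-V/def2-TZVP.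

What is each shift against the level that produced the geometries? Take them one by one. Going from B3LYP-D3(BJ)/def2-SVP to M06-2X/6-31G(d)//B3LYP-D3(BJ)/def2-SVP, in electronic energy in the gas phase, raises the barrier, counted from the reactant at its lowest located minimum, by 8.2 kcal/mol. Next in line, going from B3LYP-D3(BJ)/def2-SVP to PBE0-D3(BJ)/def2-TZVP//B3LYP-D3(BJ)/def2-SVP, in electronic energy in the gas phase, raises the barrier, counted from the reactant at its lowest located minimum, by 7.3 kcal/mol. For the third comparison, going from B3LYP-D3(BJ)/def2-SVP to ωB97X-D/def2-TZVP//B3LYP-D3(BJ)/def2-SVP, in electronic energy in the gas phase, raises the barrier, counted from the reactant at its lowest located minimum, by 10.0 kcal/mol.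

What about the surroundings? Take one solvent with two continuum models. The barrier, counted from the reactant at its lowest located minimum, rises by 1.1 kcal/mol on the way from the gas phase into a conductor-like polarizable continuum model of toluene, at B3LYP-D3(BJ)/def2-SVP, in electronic energy. With the second model, the barrier, counted from the reactant at its lowest located minimum, moves by 0.6 kcal/mol, which counts as about the same, on the way from the gas phase into the SMD (solvation model based on density) continuum model of toluene, at B3LYP-D3(BJ)/def2-SVP, in electronic energy. Now change the solvent and go through both models again. The barrier, counted from the reactant at its lowest located minimum, rises by 1.9 kcal/mol on the way from the gas phase into a conductor-like polarizable continuum model of acetonitrile, at B3LYP-D3(BJ)/def2-SVP, in electronic energy. With the second model, the barrier, counted from the reactant at its lowest located minimum, rises by 1.8 kcal/mol on the way from the gas phase into the SMD (solvation model based on density) continuum model of acetonitrile, at B3LYP-D3(BJ)/def2-SVP, in electronic energy.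

Where does the step lead, then? The step has a reaction energy of -8.4 kcal/mol in electronic energy between the minima at the two ends of the path at B3LYP-D3(BJ)/def2-SVP in the gas phase. The same step shows a reaction energy of -1.2 kcal/mol in electronic energy between the minima at the two ends of the path at ωB97M-V/def2-TZVP//B3LYP-D3(BJ)/def2-SVP in the gas phase.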